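I start with the drawings. The first member is `Cc1c[nH:6][cH:7][cH:9]1`, the second `Cc1c[nH:6][c:7](C)[cH:9]1`. Both are five-membered rings with one nitrogen, N6, and one methyl group on a carbon that takes no part. H9 sits on C9. C9 is bonded to C7, and C7 is bonded to N6. The products are `CC1=[C-:9][CH2:7][NH:6][CH+]1` and `CC1=[C-:9][C@H:7](C)[NH:6][CH+]1`. I read off the step: C9-H9 breaks, C7-H9 forms. The hydrogen hops to the neighbouring carbon, and C7, H9 and C9 make a ring of three atoms on the way. C9 is drawn with a negative charge afterwards, and the ring carbon on the other side of N6 with a positive one.

What is changed? The group on C7: hydrogen in one member, methyl in the other. It sits directly on the atom that receives H9.

Before any number, the expectation. The forecaster reasoned that the methyl group would steady the starting ring a little. It reasoned that this support would be lost once C7 turns tetrahedral. The forecaster argued that an electron-pushing group next to C9 should be unhelpful as negative charge builds up there. It concluded that both effects should point the same way, so the hydrogen member should have the shorter climb, by a small margin.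

Now I need energies, and I fix the convention: barriers are counted from the minimum at the reactant end of the path; unless something else is named they are given in electronic energy, in the gas phase, at ωB97M-V/def2-TZVP//B3LYP-D3(BJ)/def2-SVP. At this level, the barrier of the methyl member and that of the hydrogen member lie 0.7 kcal/mol apart, which counts as about the same. On the ranking of the two members, the forecast that the hydrogen member would have the lower barrier does not hold: the barrier for the hydrogen member, 72.8 kcal/mol, and that for the methyl member, 72.1 kcal/mol, are about the same. On the size of the difference, the forecast of 2.0 kcal/mol for the gap by which the hydrogen member would lie below the other came out 2.7 kcal/mol too large.

Next I look at the saddle points. For that, the bond orders are of Wiberg's kind, in the IAO basis, at B3LYP-D3(BJ)/def2-SVP. The methyl group stands on C7. I ask about C7-H9 and then about C9-H9. For the hydrogen member the calculation gives that C7-H9 stands at 63% of its change in bond order at the transition state of the hydrogen member, and C9-H9 stands at 68% of its change in bond order. I turn to the methyl member, where C7-H9 stands at 64% of its change in bond order at the transition state of the methyl member, and C9-H9 stands at 68% of its change in bond order. Side by side, the two members are about the same in the mean share of their change in bond order that the two forming and breaking bonds have made, the share of its change in bond order that C7-H9 has made, the share of its change in bond order that C9-H9 has made and the synchronicity, all at the transition state. As for position on the path, the transition state is late in both members. Where does the step end? At this level, the reaction energy in electronic energy between the minima at the two ends of the path at ωB97M-V/def2-TZVP//B3LYP-D3(BJ)/def2-SVP in the gas phase for the hydrogen member, 63.9 kcal/mol, and that for the methyl member, 64.9 kcal/mol, are about the same.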